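In `C[c:5]1nc[cH:3][n:9][n:8]1.CO[C:6]#[C:2]C>>CO[c:6]1[c:5](C)nc[cH:3][c:2]1C.[N:9]#[N:8]`, a methyl group sits on C5 of the six-membered ring on the left, and that carbon stands between N8 and an unlabelled ring nitrogen; C3, next to N9, carries one hydrogen, and its other ring neighbour is an unlabelled carbon with one hydrogen of its own. On the alkyne, C6 bears a methoxy group through its oxygen and C2 a methyl group. The step drawn here, read from left to right, is a Diels-Alder reaction of a triazine or pyridazine with an alkyne in which dinitrogen leaves in the same kinetic step. From the saddle point the path followed at this level leads down to the aromatic ring and dinitrogen and passes the bicyclic adduct's geometry without stopping at a minimum. The ring on the left is a triazine with N8 and N9 as direct neighbours, and its third nitrogen is bonded to C5. The other molecule on that side is an open-chain alkyne, with its triple bond between C6 and C2. The right side holds a substituted pyridine and dinitrogen. Two bonds form, C5-C6 and C3-C2, and two break, C5-N8 and N9-C3. N8 and N9 leave the ring and stand on the right as dinitrogen, joined by a triple bond. The new ring consists of C5, C6, C2, C3, the unlabelled carbon and the unlabelled nitrogen. C6-C2, drawn triple on the left, is a ring bond on the right. In the pyridine, the methoxy-bearing C6 stands between C5 and C2, each of which bears a methyl group. Each reaction energy is taken between the separate, relaxed molecules of the two sides; the geometries come from B3LYP-D3(BJ)/def2-SVP and stay the same at both levels; the comparison is of electronic energies in the gas phase. At B3LYP-D3(BJ)/def2-SVP this step's reaction energy is -101.7 kcal/mol; at ωB97M-V/def2-TZVP it is -105.3 kcal/mol; the shift is -3.6 kcal/mol. In this class, with 156 steps counted, the shift has a median of -2.1 kcal/mol, eight of ten from -3.2 kcal/mol to -1.1 kcal/mol; among those counted, this step lies under that span. For a further step in this class, the reaction energy at ωB97M-V/def2-TZVP is estimated as the one at B3LYP-D3(BJ)/def2-SVP less 2.1 kcal/mol; 1.1 kcal/mol is the margin, that span's farthest reach from its median; that margin is on the change of level alone. Applied to this step, the rule turns -101.7 kcal/mol into -103.8 kcal/mol (less 2.1 kcal/mol); the calculation at ωB97M-V/def2-TZVP has -105.3 kcal/mol; the difference, 1.5 kcal/mol, is outside the margin.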